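Which new bond is shorter at the saddle point? That is my question, and I begin with the drawing: `C(/[CH:3]=[CH:7]/c1ccccc1)(=O)NS(=O)(=O)c1ccc(cc1)C.[CH:2]1C[CH:6]=[CH:1][CH:4]=1>>S(c1ccc(cc1)C)(=O)(=O)NC(=O)[C@H:3]1[C@H:7](c2ccccc2)[C@@H:2]2C[C@H:6]1[CH:1]=[CH:4]2`.

I read the substrate. C3 and C7 are joined by the alkene double bond. C3 carries the carbonyl group, and behind that carbonyl stand the nitrogen and the sulfonyl group. C7 carries the phenyl ring. Then the cyclopentadiene. C2-C4 is one double bond and C1-C6 the other, with the single bond C4-C1 between them. A methylene carbon closes the ring between C2 and C6.

This is a Diels-Alder reaction.

Now the bonds. C7-C2 forms. C3-C6 forms. C3-C7 becomes single. C2-C4 and C1-C6 drop to single bonds too. C4-C1 turns into a double bond.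

I write down what is open. The alkene has two different carbons: one bears the carbonyl group, the other the phenyl ring. Does the new bond at C3 or the new bond at C7 come out shorter? How far has each bond changed? Which partner gives up charge? What is the barrier? Both geometries and energies were computed with a neural network potential, OrbMol v2. The potential approximates ωB97M-V with def2-TZVPD. Geometries and energies both include a correction from a small network taught on related steps at the potential's target DFT level.

Lengths come next. In the optimised structure, C7-C2 at the transition state, 2.10 Å, is shorter than C3-C6, 2.28 Å. I set C7-C2 measuring 1.57 Å in the path's last minimum and C3-C6 measuring 1.57 Å at the product end beside that.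

How far has each bond changed? Wiberg bond orders and charges were taken from GFN2-xTB. The forming bonds carry C7-C2 with a bond order of 0.38 at the transition state and C3-C6 with a bond order of 0.28. The alkene bond carries C3-C7 with a bond order of 1.40. The bonds of the cyclopentadiene carry C2-C4 with a bond order of 1.42, C4-C1 with a bond order of 1.42 and C1-C6 with a bond order of 1.46.

I move to the charge question. The cyclopentadiene has given up electron density at the transition state, and the substrate has taken up electron density at the saddle point.

Energies are all I lack now.

The zero is the separate molecules, in gas-phase electronic energy.

The calculation returns an activation barrier of 11.4 kcal/mol. And the whole step? I write down a reaction energy that comes to -26.0 kcal/mol between the separated, relaxed molecules of both sides. The barrier belongs to one starting conformer. The carbonyl group on the alkene lies under the diene (endo), and the other approach is not told here.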